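On seeing `C[C:7](C)=[NH:1]` beside `C=[CH:3][CH:5](N)[OH:9]`, the forecaster thought of a group transfer inside a ring of reacting atoms. The drawn structures say what has to change. In the reactants H9 sits on O9, and C3, the inner carbon of the vinyl group, is bonded to C5, the carbon that also bears the amino group and the hydroxyl group. In the products `N[CH:5]=[O:9]` and `C=[CH:3][C:7](C)(C)[NH2:1]`, the former H9 is bonded to N1 and C3 to C7, the carbon with the two methyl groups. Two bonds form, C3-C7 and H9-N1, and two break, C5-C3 and O9-H9. C5-O9 rises to a double bond, and C7-N1 drops to a single bond. The six reacting atoms N1, C7, C3, C5, O9 and H9 make up the ring at the saddle point.

The forecaster reasoned that the vinyl carbon would shift with its sigma bond alone, and it thought that the pi bond next to it would give no help. It expected the cleavage of a carbon-carbon sigma bond to an unstabilised vinyl group to be costly. The forecaster pictured a carbanion-like vinyl carbon at the saddle point, which it thought would push the barrier up. Some relief was expected from the amino group on C5, which should stabilise the developing carbonyl group. The forecaster argued further that the basic imine nitrogen should take up the proton readily, and that C7 would thereby be turned into an iminium-like electrophile. The two methyl groups on C7 were thought to work the other way, since they should make that carbon a poorer electrophile. A compact transition state was expected to take something off the barrier again. For the geometry, the forecaster pictured the vinyl carbon bridging C5 and C7, and it expected both partial carbon-carbon bonds to be long. The breaking bond should be substantially stretched, and the forming one was expected to be somewhat longer than that. From this pair of lengths the forecaster judged that the transition state would be central.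

The saddle point and the energies are the RGD1 data set's: electronic energies at B3LYP-D3/TZVP in the gas phase, each side as the set optimised it, each molecule on its own. The set assigned the saddle point to this reaction with a trained classifier and reports no path followed from it at a DFT level. Bond orders (Wiberg, IAO basis) and IAO charges are ours, at B3LYP-D3(BJ)/def2-SVP on the set's geometries.

The geometry comes before the energies. For the breaking carbon-carbon bond the optimised saddle point has C5-C3 at 2.02 Å at the transition state; the forecast of 2.00 Å for C5-C3 was 0.02 Å too short, which counts as a hit. Its forming counterpart appears as C3-C7 at 2.41 Å, and here the forecast of 2.20 Å for C3-C7 was 0.21 Å too short. The two bonds to hydrogen complete the ring, with H9-N1 at 1.07 Å and O9-H9 at 1.57 Å.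

Bond orders put the same four bonds on a common scale. Between the two forming bonds, the bond order of C3-C7 at the transition state, 0.25, is smaller than that of H9-N1, 0.71. Between the two breaking bonds, the bond order of C5-C3 at the transition state, 0.48, is larger than that of O9-H9, 0.18. The two bonds that only change their order show a C5-O9 bond order of 1.39 at the transition state and a C7-N1 bond order of 1.49. Each bond order can also be read as a share of the change between the reactant side and the product side. At the hydrogen, H9-N1 stands at 77% of its change in bond order at the transition state, and O9-H9 stands at 79% of its change in bond order. At the vinyl carbon, C5-C3 stands at 51% of its change in bond order, and C3-C7 stands at 25% of its change in bond order. Within the carbon transfer itself, at the transition state, C5-C3 is further along than C3-C7. The spread among the four shares is expressed by a synchronicity of 0.77 at the transition state. As a single figure for the ring, on average the four forming and breaking bonds stand at 58% of their change in bond order at the transition state. On the position of the saddle point between the two sides, the blind forecast that the transition state would be central holds: this is a central transition state.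

The energies remain. For the balance of the two sides the data set has a reaction energy of -19.0 kcal/mol. The way back from formamide and the allylic amine meets a reverse barrier of 62.5 kcal/mol above the separate products. In the forward direction the calculation finds a 43.6 kcal/mol barrier above the separate reactants; the blind forecast of 45.0 kcal/mol for the barrier was 1.4 kcal/mol too high, which counts as a hit. A second calculation, at the more reliable ωB97M-V/def2-TZVP//B3LYP-D3(BJ)/def2-SVP and with each molecule at its lowest located minimum, gives this step a forward barrier of 51.8 kcal/mol.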